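I start with what is drawn: `CCO[C@@H:4]([CH:6]=[CH2:1])[O:5][C:9](N(C)C)=[CH2:3]`. C4 carries an ethoxy group, the vinyl unit C6 and C1, and O5. O5 leads on to C9. C9 carries a dimethylamino group and a double bond to the methylene end C3. Counting C3, C9, O5, C4, C6, C1 gives me a chain of six atoms.

Now the bookkeeping. C3-C1 forms. O5-C4 breaks. C9-O5 rises to a double bond, and C4-C6 rises to a double bond. C3-C9 drops to a single bond, and C6-C1 drops to a single bond. What remains is `CCO/[CH:4]=[CH:6]\[CH2:1][CH2:3][C:9](N(C)C)=[O:5]`, an amide at one end and an enol ether at the other. At the transition state the reacting atoms form a ring of six atoms, in the boat shape.

How far down does the product lie? The forecaster reasoned that swapping the carbon-oxygen single bond for a carbon-carbon single bond should be roughly neutral. It reasoned that turning the alkene on C9 into an amide carbonyl should release a lot of energy. The ethoxy oxygen was expected to stabilise the new double bond, and the cis geometry was expected to cost only a little.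

How high is the climb? The forecaster argued that the amino group on C9 should make C3 more nucleophilic toward C1. It thought that the ethoxy group should weaken the breaking bond at C4. The boat shape was expected to bring eclipsing and repulsion between the groups on C4 and C9, which should add to the barrier relative to a chair.

I need a convention now: barriers are counted from the reactant at its lowest located minimum; unless something else is named they are given in electronic energy, in the gas phase, at ωB97M-V/def2-TZVP//B3LYP-D3(BJ)/def2-SVP. For the saddle point I get a barrier of 23.2 kcal/mol in electronic energy above the reactant at its lowest located minimum at ωB97M-V/def2-TZVP//B3LYP-D3(BJ)/def2-SVP in the gas phase. On the height of the climb: the blind forecast of 28.0 kcal/mol for the barrier in electronic energy above the reactant at its lowest located minimum at ωB97M-V/def2-TZVP//B3LYP-D3(BJ)/def2-SVP in the gas phase came out 4.8 kcal/mol too high. For the two sides of the step the computation finds a reaction energy of -31.9 kcal/mol in electronic energy between the separate, relaxed molecules of the two sides at ωB97M-V/def2-TZVP//B3LYP-D3(BJ)/def2-SVP in the gas phase. The blind forecast of -26.0 kcal/mol for the reaction energy in electronic energy between the separate, relaxed molecules of the two sides at ωB97M-V/def2-TZVP//B3LYP-D3(BJ)/def2-SVP in the gas phase came out 5.9 kcal/mol too high.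

Same saddle point, other kinds of energy. I go one at a time. Zero-point energy comes in: going from electronic energy to electronic energy with zero-point energy at B3LYP-D3(BJ)/def2-SVP in the gas phase lowers the barrier, counted from the reactant at its lowest located minimum, by 1.3 kcal/mol. Next the enthalpy, where the calculation has a barrier of 21.8 kcal/mol in enthalpy above the reactant at its lowest located minimum at ωB97M-V/def2-TZVP//B3LYP-D3(BJ)/def2-SVP in the gas phase. Then the harmonic free energy: going from electronic energy to free energy (harmonic, 1 atm) at B3LYP-D3(BJ)/def2-SVP in the gas phase moves the barrier, counted from the reactant at its lowest located minimum, by 0.7 kcal/mol, which counts as about the same. I treat the low modes after Grimme and arrive at a barrier of 22.3 kcal/mol in free energy (low modes after Grimme, 1 atm) above the reactant at its lowest located minimum at ωB97M-V/def2-TZVP//B3LYP-D3(BJ)/def2-SVP in the gas phase. One setting is left, the standard state. For a dissolved species the free energy refers to a concentration of one mole per litre, where a gas refers to a pressure of one atmosphere. With that setting the same climb appears as a barrier of 22.3 kcal/mol in free energy (low modes after Grimme, 1 M) above the reactant at its lowest located minimum at ωB97M-V/def2-TZVP//B3LYP-D3(BJ)/def2-SVP in the gas phase.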